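As drawn, the diazo compound `COC(=O)[C:2](C#N)=[N+:6]=[N-:4]` carries a methyl ester group and a cyano group on C2, the carbon that is joined to N6, and N6 in turn is joined to the terminal nitrogen N4. Its partner `O=[N+]([O-])[CH:1]=[CH2:9]` has a nitro group on C1 and an unsubstituted methylene end at C9. In the product `COC(=O)[C@:2]1(C#N)[N:6]=[N:4][CH2:9][C@@H:1]1[N+](=O)[O-]` these atoms are joined in one ring: C2-C1 forms and N4-C9 forms, while C1-C9 and C2-N6 each drop to a single bond. C2 becomes a quaternary carbon next to the carbon that bears the nitro group. At the transition state the reacting atoms form a ring of five atoms, with the ester carbonyl group s-trans to the reacting C2-N6 double bond.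

The forecaster reasoned that the ester and cyano groups on the diazo carbon would damp its nucleophilic character. It reasoned that a nitroalkene would accept well but donate poorly, so that the frontier interaction of the two partners should be weakened and the barrier should be raised. The forecaster argued that joining the diazo carbon to the nitro-bearing carbon would leave the polarisation of the alkene unused, which should add a further penalty. For the reaction energy, the forecaster expected a clear release of energy from turning a pi bond and the dipole into two sigma bonds. It thought that the conjugation of the diazo reactant and the substitution of neighbouring ring carbons in the product would moderate that release.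

A convention is needed at this point: what follows is electronic energy at ωB97M-V/def2-TZVP on geometries from B3LYP-D3(BJ)/def2-SVP in the gas phase wherever nothing else is named, with each barrier counted from the separated molecules. For this saddle point the calculation finds a 20.7 kcal/mol barrier in electronic energy above the separated molecules at ωB97M-V/def2-TZVP//B3LYP-D3(BJ)/def2-SVP in the gas phase. The blind forecast of 21.0 kcal/mol for the barrier in electronic energy above the separated molecules at ωB97M-V/def2-TZVP//B3LYP-D3(BJ)/def2-SVP in the gas phase came out 0.3 kcal/mol too high, which counts as a hit. On the energy of the ring closure as a whole, the blind forecast of -28.0 kcal/mol for the reaction energy in electronic energy between the separate, relaxed molecules of the two sides at ωB97M-V/def2-TZVP//B3LYP-D3(BJ)/def2-SVP in the gas phase came out 4.3 kcal/mol too low.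

The starting point of the count comes next. The two partners also form a complex, and from that zero the same saddle point stands as a 27.7 kcal/mol barrier in electronic energy above the complex of the two partners at ωB97M-V/def2-TZVP//B3LYP-D3(BJ)/def2-SVP in the gas phase. At the level of the geometries themselves, counted from the complex of the two partners the barrier in electronic energy at B3LYP-D3(BJ)/def2-SVP in the gas phase is 10.5 kcal/mol higher than counted from the separated molecules. One caution: in a basis of this size each partner borrows the other's basis functions once the two are close, which lowers the complex and the transition state by a few kcal/mol against the separated molecules (basis-set superposition).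

The level of theory is the second variable: on the geometries optimised at B3LYP-D3(BJ)/def2-SVP, the saddle point's and those of the minima on both sides, the barrier in electronic energy above the separated molecules in the gas phase comes to 14.6 kcal/mol at B3LYP-D3(BJ)/def2-SVP, 19.0 kcal/mol at M06-2X/6-311+G(d,p), 16.5 kcal/mol at M06-2X/6-31G(d), 22.4 kcal/mol at M06-2X/def2-TZVP and 20.7 kcal/mol at ωB97M-V/def2-TZVP. Against the geometry's own level, going from B3LYP-D3(BJ)/def2-SVP to M06-2X/6-31G(d)//B3LYP-D3(BJ)/def2-SVP, in electronic energy in the gas phase, raises the barrier, counted from the separated molecules, by 1.8 kcal/mol. With the other basis sets of that functional, going from B3LYP-D3(BJ)/def2-SVP to M06-2X/6-311+G(d,p)//B3LYP-D3(BJ)/def2-SVP, in electronic energy in the gas phase, raises the barrier, counted from the separated molecules, by 4.4 kcal/mol, and going from B3LYP-D3(BJ)/def2-SVP to M06-2X/def2-TZVP//B3LYP-D3(BJ)/def2-SVP, in electronic energy in the gas phase, raises the barrier, counted from the separated molecules, by 7.8 kcal/mol.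

The medium is the remaining variable. For acetonitrile, going from the gas phase to a conductor-like polarizable continuum model of acetonitrile at B3LYP-D3(BJ)/def2-SVP, in electronic energy, raises the barrier, counted from the separated molecules, by 2.3 kcal/mol, whereas going from the gas phase to the SMD (solvation model based on density) continuum model of acetonitrile at B3LYP-D3(BJ)/def2-SVP, in electronic energy, moves the barrier, counted from the separated molecules, by 0.6 kcal/mol, which counts as about the same. For toluene, going from the gas phase to a conductor-like polarizable continuum model of toluene at B3LYP-D3(BJ)/def2-SVP, in electronic energy, raises the barrier, counted from the separated molecules, by 1.3 kcal/mol, and going from the gas phase to the SMD (solvation model based on density) continuum model of toluene at B3LYP-D3(BJ)/def2-SVP, in electronic energy, moves the barrier, counted from the separated molecules, by 0.9 kcal/mol, which counts as about the same.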